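The forecaster pictured a hydride from boron and a proton from nitrogen going over to the two ends of a carbonyl group in one closed-shell event. The step drawn here, read from left to right, is a transfer of two hydrogens from an amine borane to a carbonyl group.

Before the reasoning goes further, one has to know which atom stands on which molecule. Partner A is `[BH3-:1][NH3+:4]`, which bears B1, H4, N4 and H1, and partner B is `COc1ccccc1C[CH:7]=[O:9]`, which bears C7 and O9. Partner B is an aldehyde: C7 carries a methylene group, and that methylene group is joined to a benzene ring with a methoxy group on the neighbouring ring carbon. In partner A, B1 and N4 are bonded to each other, with H1 on boron and H4 on nitrogen. The drawn structures fix what must change: H4-N4 and B1-H1 break, H4-O9 and H1-C7 form, and C7-O9 drops to a single bond.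

What should decide the height of the climb? The forecaster reasoned that it would depend mostly on how far the two bridging hydrogens had to stretch and on how well the developing charges were stabilised. The forecaster judged the aldehyde carbon open to approach by the hydridic end. The ring and its methoxy group were thought to act only weakly through the methylene group. Their mild donation should slightly disfavour hydride attack. A contact of the ether oxygen with an amine hydrogen might deepen the complex of the partners and add slightly to a barrier measured from it. The forecaster concluded with a definite figure for the barrier.

And the bonds that must stretch? The forecaster reasoned that the hydridic hydrogen on boron was loosely held and that carbon was the more demanding acceptor. B1-H1 should then be clearly stretched at the transition state. The forecaster argued that O9 would turn basic only as negative charge built on it, so H4-N4 should stretch less. The forecaster judged the transition state central, with hydride motion advanced and proton motion early.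

Each of these claims needs its number, and an energy needs its terms. Here energies are given in electronic energy at ωB97M-V/def2-TZVP//B3LYP-D3(BJ)/def2-SVP in the gas phase, unless something else is named, and a barrier is counted from the complex of the two partners.

How high is the climb, then? The calculation finds a barrier in electronic energy above the complex of the two partners at ωB97M-V/def2-TZVP//B3LYP-D3(BJ)/def2-SVP in the gas phase that comes to 15.9 kcal/mol. The blind forecast of 22.0 kcal/mol for the barrier in electronic energy above the complex of the two partners at ωB97M-V/def2-TZVP//B3LYP-D3(BJ)/def2-SVP in the gas phase came out 6.1 kcal/mol too high. What lies at the far end of that climb? The path closes with a -18.5 kcal/mol reaction energy in electronic energy between the minima at the two ends of the path at ωB97M-V/def2-TZVP//B3LYP-D3(BJ)/def2-SVP in the gas phase.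

The next thing to check is the bond that must give up H4. The path starts with H4-N4 measuring 1.04 Å at the reactant end of the path and reaches H4-N4 measuring 1.16 Å at the transition state. The forecast of 1.12 Å for H4-N4 came out 0.04 Å too short, which counts as a hit.

The same question goes to boron. Its path starts with B1-H1 measuring 1.23 Å at the reactant end of the path and reaches B1-H1 measuring 1.36 Å at the transition state. The forecast of 1.40 Å for B1-H1 came out 0.04 Å too long, which counts as a hit.

What of the bonds that receive the two hydrogens? On the oxygen side the calculation has H4-O9 measuring 1.35 Å and then H4-O9 measuring 0.97 Å at the product end of the path. On the carbon side the optimised structures have H1-C7 measuring 1.41 Å at the transition state and then H1-C7 measuring 1.11 Å at the product end of the path.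

Lengths of different bonds cannot be laid side by side without a common scale, so a yardstick is needed. For this, by bond order is meant the Wiberg bond order in the IAO basis, by charge the IAO charge, at B3LYP-D3(BJ)/def2-SVP.

Start with the two bonds that share H4, H4-N4 with a bond order of 0.59 at the transition state and H4-O9 with a bond order of 0.30. H4-N4 has covered 29% of the way to its product bond order, and H4-O9 has covered 29% of the way to its product bond order. At the transition state, H4-O9 and H4-N4 are about equally far along.

Then come the two bonds that share H1, B1-H1 with a bond order of 0.53 at the transition state and H1-C7 with a bond order of 0.41. B1-H1 has covered 46% of the way to its product bond order, and H1-C7 has covered 43% of the way to its product bond order. For this pair, at the transition state, B1-H1 and H1-C7 are about equally far along.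

How do the two hydrogens compare? B1-H1 is further along than H4-N4 at the transition state.

The heavy atoms remain to be read: the calculation has C7-O9 with a bond order of 1.39 at the transition state and B1-N4 with a bond order of 0.91.

What does the whole set come to? The four forming and breaking bonds have made 37% of their change in bond order on average. The blind forecast that the transition state would be central does not hold: this is an early transition state.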